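`O=[c:3]1[o:1][c:9](C2CCC2)[n:7][s:5]1`

Which bonds give way when this ring comes apart, and in what order?

Start with the bonds that have to break, C9-O1 and S5-C3, in the reaction as drawn, `O=[c:3]1[o:1][c:9](C2CCC2)[n:7][s:5]1>>O=[C:3]=[O:1].C1CC([C:9]#[N+:7][S-:5])C1`. As drawn, from left to right, this step is a loss of carbon dioxide from a 1,3,4-oxathiazol-2-one to a nitrile sulfide. Let us read the drawing slowly, atom by atom. The reactant is a ring of five atoms: O1, C3, S5, N7 and C9, in that order around the ring. C3 also carries a doubly bonded oxygen, and C9 carries the cyclobutyl group, a ring of four carbons. Cut C9-O1 and S5-C3 and the five-membered ring is open at two places, so two fragments separate. One fragment holds C3, O1 and the second oxygen: that is carbon dioxide, and in it C3-O1 rises to a double bond. The other holds C9, N7 and S5 on the cyclobutyl group. In that fragment C9-N7 is drawn as a triple bond, N7 bears a positive formal charge and S5 a negative one.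

The drawing leaves several things open: where on the path the transition state lies, how high it stands, and whether the two breaking bonds change together or one after the other.

Some conventions come before we follow the path. For all that comes, the level is B3LYP-D3(BJ)/def2-SVP in the gas phase and the energies are given in electronic energy, unless something else is named; a barrier is counted from the minimum at the reactant end of the path. Likewise, the bond orders are of Wiberg's kind, in the IAO basis and the charges are IAO charges. The path has a single stage.

Watch C9-O1 and S5-C3 along the path: at 25% of the stretch of the path in which the bonds change the electronic energy at B3LYP-D3(BJ)/def2-SVP in the gas phase is 23.9 kcal/mol above the minimum at the reactant end of the path, with C9-O1 at 1.75 Å (bond order 0.63), S5-C3 at 2.01 Å (0.78).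

Where does the transition state lie? The transition state lies at 49% of the stretch of the path in which the bonds change.

And how far have the two breaking bonds gone by then? The two breaking bonds have made 63% of their change in bond order at the transition state, on average: by that measure (under 40% early, over 60% late) it is late; where it lies on the way, in per cent of the stretch, is another measure.

How high does it stand? The calculation finds a 32.7 kcal/mol barrier in electronic energy above the minimum at the reactant end of the path at B3LYP-D3(BJ)/def2-SVP in the gas phase. Beside it stands a 39.0 kcal/mol barrier in electronic energy above the minimum at the reactant end of the path at ωB97M-V/def2-TZVP//B3LYP-D3(BJ)/def2-SVP in the gas phase.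

Beyond the transition state, look again at C9-O1 and S5-C3: at 75% of the stretch of the path in which the bonds change the electronic energy at B3LYP-D3(BJ)/def2-SVP in the gas phase is 26.8 kcal/mol above the minimum at the reactant end of the path, with C9-O1 at 2.31 Å (bond order 0.06), S5-C3 at 2.46 Å (0.26). The point at 75% of that stretch is not the path's end: its energy stands 18.4 kcal/mol above the minimum at the product end of the path. The step has an 8.4 kcal/mol reaction energy in electronic energy between the minima at the two ends of the path at B3LYP-D3(BJ)/def2-SVP in the gas phase.

Do C9-O1 and S5-C3 change together, or one after the other? Along the path C9-O1 changes before S5-C3.

Where along the stretch is each of the two half changed? C9-O1 is half changed at 32% of the stretch of the path in which the bonds change, and S5-C3 is half changed at 48% of that stretch.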